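A: First sight: `C[C:1]1=[C:3](Br)[CH2:2][C:4](=[O:7])[CH2:9]1>>C[C:1]([C:3](Br)=[CH2:2])=[CH2:9].[C-:4]#[O+:7]`. The forecaster reasoned that the carbonyl carbon C4 would leave with O7 as one fragment.

B: The step drawn here, read from left to right, is a cheletropic loss of carbon monoxide from a cyclic ketone to a diene. What can be read off the drawing?

A: The ring has five atoms. A methyl group stands on C1 and a bromine on C3. C2-C4 and C9-C4 break, C2-C3 and C1-C9 rise to double bonds, C4-O7 rises to a triple bond, and C3-C1 drops to a single bond.

B: How did the forecaster get from there to a barrier?

A: The forecaster argued that two sigma bonds would have to stretch a long way before the diene conjugation and the bonding in the departing fragment could develop. It assumed that the two sides would lie close in energy. It reasoned that no driving force would then pull the saddle point forward.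

B: And the two breaking bonds? Were they expected to stretch alike?

A: The methyl group on C1 should support the new C1-C9 double bond, so C9-C4 should be stretched further. The bromine on C3 should make the C2-C3 double bond less favourable, so C2-C4 should stretch less.

B: Where on the path was the saddle point supposed to lie?

A: The forecaster pictured a ring double bond partly shifted and two stretched bonds still unbroken. It concluded that the saddle point would lie midway between reactant and products.

B: Now the calculation, and the energies first. What is the convention?

A: Unless something else is named, an energy here is an electronic energy at PBE0-D3(BJ)/def2-SVP on geometries from B3LYP-D3(BJ)/def2-SVP in the gas phase, and a barrier is counted from the reactant at its lowest located minimum.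

B: Where do the two sides end up, and how high is the climb between them?

A: Between the two sides the calculation finds a reaction energy in electronic energy between the separate, relaxed molecules of the two sides at PBE0-D3(BJ)/def2-SVP//B3LYP-D3(BJ)/def2-SVP in the gas phase that comes to 44.6 kcal/mol. At this level, the step is further uphill than the forecaster assumed in placing the two sides close in energy. For the climb, with the saddle point and the minima on both sides kept as optimised at B3LYP-D3(BJ)/def2-SVP, the barrier in electronic energy above the reactant at its lowest located minimum in the gas phase comes to 56.1 kcal/mol at B3LYP-D3(BJ)/def2-SVP, 54.3 kcal/mol at B3LYP-D3(BJ)/6-31G(d), 52.5 kcal/mol at B3LYP-D3(BJ)/def2-TZVP, 59.9 kcal/mol at PBE0-D3(BJ)/def2-TZVP and 63.5 kcal/mol at PBE0-D3(BJ)/def2-SVP. The blind forecast of 48.0 kcal/mol for the barrier in electronic energy above the reactant at its lowest located minimum at PBE0-D3(BJ)/def2-SVP//B3LYP-D3(BJ)/def2-SVP in the gas phase came out 15.5 kcal/mol too low.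

B: What happens with a continuum around the molecule?

A: Going from the gas phase to the SMD (solvation model based on density) continuum model of toluene at B3LYP-D3(BJ)/def2-SVP, in electronic energy, raises the barrier, counted from the reactant at its lowest located minimum, by 3.3 kcal/mol. Likewise, going from the gas phase to the SMD (solvation model based on density) continuum model of acetonitrile at B3LYP-D3(BJ)/def2-SVP, in electronic energy, raises the barrier, counted from the reactant at its lowest located minimum, by 4.1 kcal/mol.

B: On to the geometry. How does the first breaking bond stretch?

A: The path opens with a C2-C4 distance of 1.54 Å at the reactant end of the path and reaches a C2-C4 distance of 2.12 Å at the transition state. The forecast of 2.15 Å for C2-C4 came out 0.03 Å too long, which counts as a hit.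

B: And the bond on the methyl side?

A: Here the optimised path begins with a C9-C4 distance of 1.53 Å at the reactant end of the path and arrives at a C9-C4 distance of 2.13 Å at the transition state. The forecast of 2.25 Å for C9-C4 came out 0.12 Å too long, which counts as a hit.

B: What do the bond orders say about those stretched bonds?

A: Bond orders are Wiberg bond orders in the IAO basis and charges are IAO charges, at B3LYP-D3(BJ)/def2-SVP. The two breaking bonds show C2-C4 with a bond order of 0.41 at the transition state and C9-C4 with a bond order of 0.41. The three carbon-carbon bonds of the diene frame show C2-C3 with a bond order of 1.41, C1-C9 with a bond order of 1.40 and C3-C1 with a bond order of 1.37. The departing carbonyl has C4-O7 with a bond order of 2.26.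

B: And the atom that leaves?

A: C4 goes from a charge of 0.40 e on C4 at the reactant end of the path to a charge of 0.21 e on C4 at the transition state.

B: How far have the breaking bonds come?

A: The two breaking bonds have made 58% of their change in bond order on average. At the transition state, C9-C4 and C2-C4 are about equally far along, with a synchronicity of 0.99 at the transition state. The path runs in one stage, and along the path C9-C4 and C2-C4 change together.

B: So where on the path does the saddle point stand?

A: The blind forecast that the transition state would be central holds: this is a central transition state. This step's reaction energy is better taken from ωB97M-V/def2-TZVP, which on the same geometries gives +28.0 kcal/mol. ωB97M-V/def2-TZVP also gives this step a barrier of 58.1 kcal/mol, though it may overshoot there.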